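In the methyl azide `C[N:9]=[N+:4]=[N-:2]`, N9 carries the methyl group, N2 is the terminal nitrogen, and N4 stands between them. In the alkyne `Fc1cccc([C:8]#[CH:1])c1`, C8 carries the fluorine-bearing phenyl ring and C1 carries a hydrogen. The step as drawn is `C[N:9]=[N+:4]=[N-:2].Fc1cccc([C:8]#[CH:1])c1>>C[n:9]1[n:4][n:2][cH:1][c:8]1-c1cccc(F)c1`. The step drawn here, read from left to right, is a 1,3-dipolar cycloaddition of an azide to an alkyne. Two new bonds, N9-C8 and N2-C1, form. The product ring has five atoms, and the methyl group and the aryl ring sit on neighbouring ring atoms.

The forecaster pictured both bonds forming in one passage with no intermediate. The forecaster reasoned that the barrier would mainly pay for bending the azide and the alkyne toward each other. It thought that neither partner was strongly polarized toward the other. The aryl group on C8 was thought to help slightly through conjugation with the alkyne. The forecaster argued that contact between the methyl group and the aryl ring should add to the barrier. For the overall energy change, the forecaster expected a strongly exothermic step. It reasoned that exchanging pi bonds for sigma bonds would release a great deal of energy. It assumed that electronic energies would exaggerate this release further.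

Energies are given in electronic energy at ωB97M-V/def2-TZVP//B3LYP-D3(BJ)/def2-SVP in the gas phase and a barrier is counted from the separated molecules, unless something else is named. The calculation gives this step a barrier that comes to 18.8 kcal/mol above the separated molecules, in electronic energy at ωB97M-V/def2-TZVP//B3LYP-D3(BJ)/def2-SVP in the gas phase. The blind forecast of 26.0 kcal/mol for the barrier in electronic energy above the separated molecules at ωB97M-V/def2-TZVP//B3LYP-D3(BJ)/def2-SVP in the gas phase proved 7.2 kcal/mol too high.

The two partners also form a complex ahead of the saddle point, which offers another place to start the count. The path from that minimum shows a barrier that comes to 23.3 kcal/mol above the complex of the two partners, in electronic energy at ωB97M-V/def2-TZVP//B3LYP-D3(BJ)/def2-SVP in the gas phase. Counted from the complex of the two partners the barrier in electronic energy at B3LYP-D3(BJ)/def2-SVP in the gas phase is 6.0 kcal/mol higher than counted from the separated molecules. One caution: in a basis of this size each partner borrows the other's basis functions once the two are close, which lowers the complex and the transition state by a few kcal/mol against the separated molecules (basis-set superposition). The level of theory is the next variable. Level after level on the same structures (the saddle point and the minima on both sides, from B3LYP-D3(BJ)/def2-SVP), the barrier in electronic energy above the separated molecules in the gas phase reads 13.3 kcal/mol at B3LYP-D3(BJ)/def2-SVP, 21.4 kcal/mol at M06-2X/def2-TZVP, 12.9 kcal/mol at PBE0-D3(BJ)/def2-SVP, 21.0 kcal/mol at ωB97X-D/def2-TZVP and 18.8 kcal/mol at ωB97M-V/def2-TZVP. Set against the level of the geometries, in electronic energy in the gas phase, the change from B3LYP-D3(BJ)/def2-SVP to M06-2X/def2-TZVP//B3LYP-D3(BJ)/def2-SVP raises the barrier, counted from the separated molecules, by 8.1 kcal/mol, and in electronic energy in the gas phase, the change from B3LYP-D3(BJ)/def2-SVP to ωB97X-D/def2-TZVP//B3LYP-D3(BJ)/def2-SVP raises the barrier, counted from the separated molecules, by 7.7 kcal/mol. In a third comparison, in electronic energy in the gas phase, the change from B3LYP-D3(BJ)/def2-SVP to PBE0-D3(BJ)/def2-SVP//B3LYP-D3(BJ)/def2-SVP moves the barrier, counted from the separated molecules, by 0.4 kcal/mol: the two values count as about the same.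

The step ends in a -70.0 kcal/mol reaction energy between the minima at the two ends of the path, in electronic energy at ωB97M-V/def2-TZVP//B3LYP-D3(BJ)/def2-SVP in the gas phase. The geometry's own level gives a -68.1 kcal/mol reaction energy between the minima at the two ends of the path, in electronic energy at B3LYP-D3(BJ)/def2-SVP in the gas phase. The two sides also show a -74.5 kcal/mol reaction energy between the separate, relaxed molecules of the two sides, in electronic energy at ωB97M-V/def2-TZVP//B3LYP-D3(BJ)/def2-SVP in the gas phase. The blind forecast of -62.0 kcal/mol for the reaction energy in electronic energy between the separate, relaxed molecules of the two sides at ωB97M-V/def2-TZVP//B3LYP-D3(BJ)/def2-SVP in the gas phase proved 12.5 kcal/mol too high.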